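Which bonds change when this molecule rearranges, and what sits at the atoms that take part? Start with the drawing: `C/[N:5]=[C:7](\C)[NH:1][C:6](=O)O>>[H]/[N:1]=[C:7](\C)[N:5](C)[C:6](=O)O`. In this step a carbon-nitrogen bond forms, a carbon-nitrogen bond breaks, a carbon-nitrogen single bond becomes a double bond and a carbon-nitrogen double bond becomes a single bond; the steps of its class, steps that start from one molecule, taken from a public data set and computed anew, all share this pattern of bonds between the same elements. Of a structure only the changing bonds, and which of them have an atom in common, decide on membership; 9 non-hydrogen atoms is the largest member's size. Now read the reactant atom by atom. It is an open chain built round C7, an amidine carbon with two nitrogens on it. C7 carries a methyl group, a double bond to N5 and a single bond to N1. N5 carries a methyl group as its only other substituent. N1 carries one hydrogen and a single bond to C6. C6 is the carbon of a carboxyl group, with a doubly bonded oxygen and a hydroxyl group. N1 and N5 are each one bond from C7, and C6 stands on the first of these two nitrogens. In this step the carboxyl group changes nitrogen. C6-N5 forms and N1-C6 breaks. N1-C7 rises to a double bond, and C7-N5 drops to a single bond. At the saddle point N1, C6, N5 and C7 form a ring of four atoms. In the product N5 has three single bonds, to its methyl group, to C7 and to C6, and N1 bears only its hydrogen and the double bond to C7. Both barriers count from the minimum at the reactant end of the path, at B3LYP-D3(BJ)/def2-SVP, with geometries and harmonic frequencies of that level, as an ideal gas at 298.15 K and 1 atm; in this class one molecule passes through the saddle point. Three terms lead from the electronic barrier to the free energy of activation: zero-point energy, thermal enthalpy, and minus the temperature times the entropy, each as a change. -0.9 kcal/mol: that is the correction of this step, whose barrier is 35.3 kcal/mol in electronic energy and 34.4 kcal/mol in free energy. Among 76 steps of this class the correction runs from -3.2 kcal/mol to -0.7 kcal/mol in four cases of five, with -1.8 kcal/mol as its median; the step told here lies inside that range. Taking 1.8 kcal/mol off the electronic barrier of each of these steps gave the one in free energy to within 1.4 kcal/mol in at least four cases in five: the margin to keep. For this step the median correction gives 33.5 kcal/mol, the computed barrier 34.4 kcal/mol: a gap of 0.9 kcal/mol, inside the margin.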